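Let us put the step on the board: `CC(=O)c1ccc([C:8]([O:9][CH2:6][CH:7]=[CH2:4])=[CH2:5])cc1>>CC(=O)c1ccc([C:8](=[O:9])[CH2:5][CH2:4][CH:7]=[CH2:6])cc1`. We begin with what sits on the reacting atoms. C8 carries O9, the methylene end C5 and a benzene ring, and that ring has an acetyl group para to C8. O9 is joined to the allyl chain of C6, C7 and C4, which bears no further group. We can read the bond changes straight from the drawing. C5-C4 forms and O9-C6 breaks. C8-O9 and C6-C7 rise to double bonds, while C5-C8 and C7-C4 drop to single bonds. As drawn, from left to right, this step is a Claisen-type [3,3]-sigmatropic rearrangement of an allyl vinyl or allyl aryl ether, sulfide or amine. At the transition state the reacting atoms form a ring of six atoms, in a chair shape.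

What should we expect from these structures? The forecaster reasoned that the aryl group on C8 should stabilise the character developing at that centre by conjugation. It thought the barrier should therefore lie somewhat under that of the unsubstituted parent. The forecaster expected the para-acetyl group to blunt part of this stabilisation. For the overall energy, the forecaster reasoned that trading a carbon-oxygen single bond and a carbon-carbon double bond for a carbon-oxygen double bond and a carbon-carbon single bond should be strongly downhill. It reasoned that conjugation of the new carbonyl with the ring should add a little extra stabilisation, and that the reactant should give up some aryl conjugation of its own.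

Now we fix our convention. The setting, unless another is named: electronic energy, ωB97M-V/def2-TZVP//B3LYP-D3(BJ)/def2-SVP, the gas phase, with a barrier measured from the reactant at its lowest located minimum. For the height of the climb, the calculation finds a 29.6 kcal/mol barrier at ωB97M-V/def2-TZVP//B3LYP-D3(BJ)/def2-SVP in the gas phase, in electronic energy, above the reactant at its lowest located minimum. The blind forecast of 27.0 kcal/mol for the barrier in electronic energy above the reactant at its lowest located minimum at ωB97M-V/def2-TZVP//B3LYP-D3(BJ)/def2-SVP in the gas phase was 2.6 kcal/mol too low.

Let us walk through the kinds of energy. With zero-point energy included, we have a 28.7 kcal/mol barrier at ωB97M-V/def2-TZVP//B3LYP-D3(BJ)/def2-SVP in the gas phase, in electronic energy with zero-point energy, above the reactant at its lowest located minimum. Enthalpy brings us to a 28.1 kcal/mol barrier at ωB97M-V/def2-TZVP//B3LYP-D3(BJ)/def2-SVP in the gas phase, in enthalpy, above the reactant at its lowest located minimum. The harmonic treatment of free energy gives a 29.7 kcal/mol barrier at ωB97M-V/def2-TZVP//B3LYP-D3(BJ)/def2-SVP in the gas phase, in free energy (harmonic, 1 atm), above the reactant at its lowest located minimum. Treating the low modes after Grimme, we write down a 29.4 kcal/mol barrier at ωB97M-V/def2-TZVP//B3LYP-D3(BJ)/def2-SVP in the gas phase, in free energy (low modes after Grimme, 1 atm), above the reactant at its lowest located minimum. The standard state of a free energy is the reference concentration or pressure at which each dissolved species is taken to stand. The molar standard state gives a 29.7 kcal/mol barrier at ωB97M-V/def2-TZVP//B3LYP-D3(BJ)/def2-SVP in the gas phase, in free energy (harmonic, 1 M), above the reactant at its lowest located minimum. With the Grimme low modes, we get a 29.4 kcal/mol barrier at ωB97M-V/def2-TZVP//B3LYP-D3(BJ)/def2-SVP in the gas phase, in free energy (low modes after Grimme, 1 M), above the reactant at its lowest located minimum.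

Where does the step lead? The path shows a reaction energy of -21.8 kcal/mol at B3LYP-D3(BJ)/def2-SVP in the gas phase, in electronic energy, between the minima at the two ends of the path. The calculation reports a reaction energy of -21.9 kcal/mol at ωB97M-V/def2-TZVP//B3LYP-D3(BJ)/def2-SVP in the gas phase, in electronic energy, between the minima at the two ends of the path. We also record a reaction energy of -20.2 kcal/mol at ωB97M-V/def2-TZVP//B3LYP-D3(BJ)/def2-SVP in the gas phase, in electronic energy, between the reactant and the product, each at its lowest located minimum. The blind forecast of -20.0 kcal/mol for the reaction energy in electronic energy between the reactant and the product, each at its lowest located minimum at ωB97M-V/def2-TZVP//B3LYP-D3(BJ)/def2-SVP in the gas phase was 0.2 kcal/mol too high, which counts as a hit.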